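One atom is exchanged: the alkyne `C[C:6]#[C:1]OC` carries a methoxy group on C1, and `CC#CSC` carries a methylthio group on the same carbon, with sulfur in the place of oxygen. Everything else is shared. The partner in both members is `[CH2-:5]/[N+:4](C)=[CH:3]\CC`, with N4 formally positive, C5 a formally negative methylene end, and C3 bonded to N4 on the other side.

Before anything is claimed about this change, its position has to be established. The methoxy member as drawn is `CC/[CH:3]=[N+:4](/C)[CH2-:5].CO[C:1]#[C:6]C>>CC[C@@H:3]1[N:4](C)[CH2:5][C:6](C)=[C:1]1OC`. Two bonds form, C3-C1 and C5-C6, and a ring of five atoms closes through C1, C3, N4, C5 and C6. The varied group sits directly on C1, an atom that gains a bond, while C6, the other alkyne carbon, carries a methyl group in both members.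

What has to be known at the outset? Does the exchange on C1 touch the barrier at all, and in which direction? Any answer needs its terms fixed: what follows is electronic energy at ωB97M-V/def2-TZVP on geometries from B3LYP-D3(BJ)/def2-SVP in the gas phase, with each barrier counted from the separated molecules, wherever nothing else is named. Across this pair, from the methylthio member to the methoxy member the barrier in electronic energy above the separated molecules at ωB97M-V/def2-TZVP//B3LYP-D3(BJ)/def2-SVP in the gas phase goes up by 3.3 kcal/mol, from -0.1 kcal/mol to 3.2 kcal/mol.

What do the two transition states look like? The bond to ask about at the outset is C3-C1, formed at the carbon that bears the varied group; then comes C5-C6, formed at its neighbour. Measuring how far each has come requires a yardstick: bond orders are Wiberg bond orders in the IAO basis, at B3LYP-D3(BJ)/def2-SVP. On those measures, the two members are about the same in the mean share of their change in bond order that the two forming bonds have made, the share of its change in bond order that C3-C1 has made, the share of its change in bond order that C5-C6 has made and the synchronicity, all at the transition state.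

Is one new bond in front of the other in the methylthio member? In the calculation, C5-C6 and C3-C1 are about equally far along at the transition state of the methylthio member. And where on the path do the saddle points stand? Here the transition state is early in both members.

Where does the step end? The products are `CC[C@H:3]1[C:1](OC)=[C:6](C)[CH2:5][N:4]1C` and `CC[C@H:3]1[C:1](SC)=[C:6](C)[CH2:5][N:4]1C`, each with its group still on C1, now part of the double bond to C6. The calculation compares them directly: the reaction energy in electronic energy between the separate, relaxed molecules of the two sides at ωB97M-V/def2-TZVP//B3LYP-D3(BJ)/def2-SVP in the gas phase for the methylthio member, -86.7 kcal/mol, is higher than that for the methoxy member, -93.3 kcal/mol.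

One more check is needed. At the method that supplied the geometries, how do the two barriers stand? Computed there, the barrier in electronic energy above the separated molecules at B3LYP-D3(BJ)/def2-SVP in the gas phase for the methoxy member, 0.4 kcal/mol, is higher than that for the methylthio member, -3.5 kcal/mol.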